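I start with the drawing: `C1CC1[C:7]#[N+:3][O-:9].C/[N:5]=[CH:8]/CC(F)(F)F>>C[N:5]1[C:7](C2CC2)=[N:3][O:9][C@@H:8]1CC(F)(F)F`

On the left, C7 carries a cyclopropyl ring and has one other neighbour, N3. The chain runs on from N3 to O9. N3 has a formal plus and O9 a formal minus. In the other partner, N5 carries a methyl group and is double-bonded to C8. C8 carries one hydrogen and a methylene. That methylene bears the trifluoromethyl group, so the fluorines stand two carbons away from C8.

As drawn, from left to right, this step is a 1,3-dipolar cycloaddition of a nitrile oxide to an imine.

Now the right side. I count a ring of five atoms: N5, C7, N3, O9, C8. No formal charges remain there. C8 is a stereocentre, with hydrogen, O9, N5 and the methylene around it. Cyclopropyl stays on C7 and methyl stays on N5.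

So two bonds form: C7-N5 and O9-C8. N5-C8 drops to a single bond. C7-N3 is drawn triple on the left and double on the right. O9-N3 is drawn single on both sides. That settles what the drawing can tell me.

Now I fix my terms. Energies are given in electronic energy at B3LYP-D3(BJ)/def2-SVP in the gas phase and a barrier is counted from the complex of the two partners, unless something else is named. By bond order is meant the Wiberg bond order in the IAO basis, by charge the IAO charge.

I follow the path from the reactant end. Where does the transition state lie? The transition state lies at 25% of the stretch of the path in which the bonds change. For C7-N5 and O9-C8, the point at 25% of the stretch of the path in which the bonds change has an electronic energy at B3LYP-D3(BJ)/def2-SVP in the gas phase of 16.9 kcal/mol above the complex of the two partners, with 2.03 Å for C7-N5 (bond order 0.33), 2.35 Å for O9-C8 (0.19).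

How high is the barrier? The calculation gives a barrier of 16.9 kcal/mol at B3LYP-D3(BJ)/def2-SVP in the gas phase, in electronic energy, above the complex of the two partners. Beside it stands a barrier of 17.5 kcal/mol at ωB97M-V/def2-TZVP//B3LYP-D3(BJ)/def2-SVP in the gas phase, in electronic energy, above the complex of the two partners.

How far have the bond changes come at the transition state? Judged by how far the bond changes have come at the transition state, 25% on average (under 40% early, over 60% late), the transition state is early; the per cent of the stretch says where it lies on the way, which is another measure.

I note the overall form of the profile. The path has a single stage.

Now the two new bonds. Do they change together or one after the other? Along the path C7-N5 changes before O9-C8. I take each bond in turn, with C7-N5 as my starting point. C7-N5 has made half of its change by 36% of the stretch of the path in which the bonds change, and O9-C8 has made half of its change by 57% of that stretch.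

I go on along the path and return to the same atoms: C7 with N5, O9 with C8. For these two pairs, the point at 76% of the stretch of the path in which the bonds change has an electronic energy at B3LYP-D3(BJ)/def2-SVP in the gas phase of 13.4 kcal/mol below the complex of the two partners, with 1.45 Å for C7-N5 (bond order 0.98), 1.71 Å for O9-C8 (0.73).

At 76% of that stretch the path is not yet at its end: the energy there lies 16.3 kcal/mol above the minimum at the product end of the path. The calculation puts the step at a reaction energy of -29.7 kcal/mol at B3LYP-D3(BJ)/def2-SVP in the gas phase, in electronic energy, between the minima at the two ends of the path. This step's reaction energy is better taken from ωB97M-V/def2-TZVP, which on the same geometries gives -37.7 kcal/mol.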